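The bonds to be made and broken in the reaction as drawn, `CN(C)C(=O)[C@H:3]([O:7][C:6](C)=[O:2])[CH3:9]>>C[C:6]([OH:2])=[O:7].CN(C)C(=O)[CH:3]=[CH2:9]`, are these: H9-O2 forms, H9-C9 breaks, and C3-O7 breaks. As drawn, from left to right, this step is an ester pyrolysis (syn elimination of an acid from a carboxylic or carbonic ester).

The reactant is an acetate ester. Its acyl carbon C6 carries a methyl group, the carbonyl oxygen O2 and the ester oxygen O7, and O7 links C6 to C3. C3 is a stereocentre as drawn: beside O7 it bears one hydrogen, the carbonyl carbon of a dimethylamide group, and C9. C9 is a methyl carbon, and H9 is one of its three hydrogens. On the product side stand two molecules. One is acetic acid. H9 passes from C9 to O2, and O2 is the hydroxyl oxygen of the acid. C6-O2 drops to a single bond. O7-C6 rises to a double bond, and O7 is the carbonyl oxygen of the acid. The other molecule is an alkene, the dimethylamide of acrylic acid. C9-C3 rises to a double bond, C9 is a methylene end, and C3 bears one hydrogen and the amide carbonyl carbon, with its stereocentre gone.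

All energies are electronic energies in the gas phase; the geometries come from B3LYP-D3(BJ)/def2-SVP and stay the same at both levels; a reaction energy is the difference between the separate, relaxed molecules of the two sides. From B3LYP-D3(BJ)/def2-SVP to ωB97M-V/def2-TZVP this step's reaction energy goes from 21.1 kcal/mol to 19.6 kcal/mol: the reaction energy shifts by -1.5 kcal/mol. Among the 220 steps counted for this class, the median shift is -2.0 kcal/mol, with eight of ten between -3.3 kcal/mol and -0.9 kcal/mol; among those counted, this step lies inside that span. Given a further step of the class, take 2.0 kcal/mol off its reaction energy at B3LYP-D3(BJ)/def2-SVP to estimate the one at ωB97M-V/def2-TZVP, allowing 1.3 kcal/mol (how far the span above reaches from its median); the margin tells how well the one level can stand in for the other in this class, not how accurate either is. This step by the rule: 21.1 kcal/mol less 2.0 kcal/mol comes to 19.1 kcal/mol; the calculation at ωB97M-V/def2-TZVP has 19.6 kcal/mol; 0.5 kcal/mol apart, inside the margin.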